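A: The forecaster thought at once of a ring of hydrogen transfer and fragmentation. The starting structure is `C=[C:5](/[CH:4]=[CH:1]\O)[C:8](C)(O)[OH:9]`. It carries two hydroxyl groups and a methyl group on C8, and C8 is joined to C5 of the dienol chain.

B: Which bonds have to change, as drawn?

A: C1-H9 forms, O9-H9 breaks, C8-C5 breaks. The fragments are `C[C:8](=[O:9])O` and `C=[C:5]=[CH:4][CH2:1]O`. The reacting atoms H9, O9, C8, C5, C4 and C1 make a ring of six.

B: How did the forecaster get from there to a barrier?

A: The forecaster reasoned that hydrogen transfers of this ring type in neutral molecules should be costly. It reasoned that the new carbon-oxygen double bond of the acid should pull the reaction along, so the barrier was expected to be trimmed. The forecaster thought that the allene fragment would count against this. To the forecaster the enol carbon C1 should accept a hydrogen from a hydroxyl group readily, which is probably mistaken, since the nucleophilic carbon of the enol double bond is C4, not the hydroxyl-bearing C1.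

B: And the geometry?

A: The forecaster expected H9 to lie roughly midway but closer to the oxygen it leaves, because it thought a bond from carbon to hydrogen should be the longer kind. For the place of the saddle point, the forecaster assumed some release of energy and much reorganisation of bonds, so it expected a transition state in the middle of the path.

B: Then take the geometry before any energy. Where is H9 at the saddle point?

A: On the carbon side the optimised structure has a C1-H9 distance of 1.34 Å at the transition state, against a C1-H9 distance of 1.11 Å at the product end of the path. The blind forecast of 1.42 Å for C1-H9 at the transition state is 0.08 Å longer than the calculated value and counts as a hit.

B: The oxygen side?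

A: There the starting point is an O9-H9 distance of 0.97 Å at the reactant end of the path, and the saddle point shows an O9-H9 distance of 1.29 Å at the transition state. For this distance, the forecast of 1.18 Å for O9-H9 is 0.11 Å shorter than the calculated value and counts as a hit.

B: What about the carbon-carbon bond that is cut?

A: The calculation finds a C8-C5 distance of 1.53 Å at the reactant end of the path and a C8-C5 distance of 2.16 Å at the transition state.

B: What moves in the imaginary mode?

A: The saddle point has a single imaginary frequency of 1395i cm-1. Within that mode, of the stretching of the three forming and breaking bonds in the imaginary mode, O9-H9 makes up 52%, and of the stretching of the three forming and breaking bonds in the imaginary mode, C8-C5 makes up 2%.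

B: Now the height. State the convention.

A: Here it is: unless something else is named, an energy here is an electronic energy at ωB97M-V/def2-TZVP on geometries from B3LYP-D3(BJ)/def2-SVP in the gas phase, and a barrier is counted from the minimum at the reactant end of the path. Across the methods, with the saddle point and the minima on both sides kept as optimised at B3LYP-D3(BJ)/def2-SVP, the barrier in electronic energy above the minimum at the reactant end of the path in the gas phase comes to 54.5 kcal/mol at B3LYP-D3(BJ)/def2-SVP, 60.8 kcal/mol at M06-2X/def2-TZVP and 61.3 kcal/mol at ωB97M-V/def2-TZVP. On the height of the barrier, the blind forecast of 33.0 kcal/mol for the barrier in electronic energy above the minimum at the reactant end of the path at ωB97M-V/def2-TZVP//B3LYP-D3(BJ)/def2-SVP in the gas phase lies 28.3 kcal/mol under the calculated value.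

B: And the two ends of the path?

A: Between them lies a reaction energy of 7.8 kcal/mol in electronic energy between the minima at the two ends of the path at ωB97M-V/def2-TZVP//B3LYP-D3(BJ)/def2-SVP in the gas phase. At this level the step between these minima is uphill, so the forecaster's assumption of some release of energy does not hold.

B: How far have the bonds come at the top? Say what your measures are.

A: A word on them: the bond orders are of Wiberg's kind, in the IAO basis and the charges are IAO charges, at B3LYP-D3(BJ)/def2-SVP. By bond order, C1-H9 stands at 47% of its change in bond order at the transition state, and O9-H9 stands at 54% of its change in bond order. C8-C5 stands at 61% of its change in bond order. On average the three forming and breaking bonds stand at 54% of their change in bond order.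

B: So where does the saddle point sit?

A: As to its place on the path, the blind forecast that the transition state would be central holds: the transition state is central.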